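Consider the case `Br[c:1]1nc[cH:3][n:2][n:8]1.COc1ccc(C[C:4]#[CH:9])cc1>>COc1ccc(C[c:4]2[cH:3]cn[c:1](Br)[cH:9]2)cc1.[N:2]#[N:8]`. One partner is a six-membered ring that holds three nitrogen atoms. In it, bromine stands on C1 and hydrogen on C3, N8 is bonded to C1, N2 is bonded to C3, and N2 and N8 are bonded to each other. In the other partner, C4 carries a methylene group bonded to a methoxyphenyl ring, and C9 carries hydrogen at the end of the triple bond. Four bonds change as drawn: C1-C9 and C3-C4 form, while C1-N8 and N2-C3 break.

The step drawn here, read from left to right, is a Diels-Alder reaction of a triazine or pyridazine with an alkyne in which dinitrogen leaves in the same kinetic step. From the saddle point the path followed at this level leads down to the aromatic ring and dinitrogen; at the bicyclic adduct's geometry, far below the saddle point, it crosses a nearly flat shelf, falling only a little, without stopping at a minimum: on this path cycloaddition and loss of dinitrogen are one step.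

How high is the saddle point of this step? From which minimum or which separated state is its height counted? And how far does the number move when the starting point, the level of theory or the medium is changed?

The setting, unless another is named: electronic energy, ωB97M-V/def2-TZVP//B3LYP-D3(BJ)/def2-SVP, the gas phase, with a barrier measured from the separated molecules. The calculation gives a 20.7 kcal/mol barrier at ωB97M-V/def2-TZVP//B3LYP-D3(BJ)/def2-SVP in the gas phase, in electronic energy, above the separated molecules. The two partners also form a complex at the reactant end of the path, and that minimum is a second starting point. Counted from there, the same saddle point carries a 28.8 kcal/mol barrier at ωB97M-V/def2-TZVP//B3LYP-D3(BJ)/def2-SVP in the gas phase, in electronic energy, above the complex of the two partners.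

The distance between the two starting points can also be read at the level of the geometries. Counted from the complex of the two partners the barrier in electronic energy at B3LYP-D3(BJ)/def2-SVP in the gas phase is 10.9 kcal/mol higher than counted from the separated molecules. Keep basis-set superposition in mind: with a double-zeta basis, partners that sit close use each other's basis functions, so the complex and the saddle point both come out a few kcal/mol too low relative to the separated molecules.

The level of theory is the next thing to vary, with every structure held in place. With the saddle point and the minima on both sides kept as optimised at B3LYP-D3(BJ)/def2-SVP, the barrier in electronic energy above the separated molecules in the gas phase comes to 17.1 kcal/mol at B3LYP-D3(BJ)/def2-SVP, 26.4 kcal/mol at B3LYP/6-31G(d), 16.5 kcal/mol at PBE0-D3(BJ)/def2-TZVP, 20.6 kcal/mol at ωB97X-D/def2-SVP and 20.7 kcal/mol at ωB97M-V/def2-TZVP. Each of the other levels can then be set against the level of the geometries. Taking them in turn, going from B3LYP-D3(BJ)/def2-SVP to B3LYP/6-31G(d)//B3LYP-D3(BJ)/def2-SVP, in electronic energy in the gas phase, raises the barrier, counted from the separated molecules, by 9.3 kcal/mol. Next, going from B3LYP-D3(BJ)/def2-SVP to PBE0-D3(BJ)/def2-TZVP//B3LYP-D3(BJ)/def2-SVP, in electronic energy in the gas phase, moves the barrier, counted from the separated molecules, by 0.6 kcal/mol: the two values count as about the same. For the remaining hybrid in the comparison, going from B3LYP-D3(BJ)/def2-SVP to ωB97X-D/def2-SVP//B3LYP-D3(BJ)/def2-SVP, in electronic energy in the gas phase, raises the barrier, counted from the separated molecules, by 3.5 kcal/mol.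

The medium comes last, with two continuum models for each of two solvents. At B3LYP-D3(BJ)/def2-SVP, in electronic energy, a conductor-like polarizable continuum model of acetonitrile in place of the gas phase raises the barrier, counted from the separated molecules, by 1.5 kcal/mol, and at B3LYP-D3(BJ)/def2-SVP, in electronic energy, the SMD (solvation model based on density) continuum model of acetonitrile in place of the gas phase raises the barrier, counted from the separated molecules, by 2.9 kcal/mol. At B3LYP-D3(BJ)/def2-SVP, in electronic energy, a conductor-like polarizable continuum model of toluene in place of the gas phase moves the barrier, counted from the separated molecules, by 0.9 kcal/mol: the two values count as about the same, and at B3LYP-D3(BJ)/def2-SVP, in electronic energy, the SMD (solvation model based on density) continuum model of toluene in place of the gas phase raises the barrier, counted from the separated molecules, by 2.7 kcal/mol.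

Where does the step lead? The step ends with a -98.6 kcal/mol reaction energy at ωB97M-V/def2-TZVP//B3LYP-D3(BJ)/def2-SVP in the gas phase, in electronic energy, between the minima at the two ends of the path. The same path shows a -95.1 kcal/mol reaction energy at B3LYP-D3(BJ)/def2-SVP in the gas phase, in electronic energy, between the minima at the two ends of the path.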